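`[H]/N=[C:6](/[NH2:11])[CH2:3]C(C)(N)N>>CC(N)(N)[CH3:3].N=[C:6]=[NH:11]` is the first reaction, and `C=[C:8]([CH:4]=O)[C:1](C)(C)[CH3:9]>>C=[C:8]=[C:1](C)C.O=[CH:4][CH3:9]` is the second reaction. Each arrow in the drawings leads from a single molecule to two molecules.

The first reaction starts from `[H]/N=[C:6](/[NH2:11])[CH2:3]C(C)(N)N`, a molecule with four nitrogen atoms and no oxygen. Its centre is an amidine group: the carbon C6 carries an imine nitrogen by a double bond, the amino nitrogen N11 by a single bond, and the methylene carbon C3. N11 bears two hydrogens, and one of them is named H11. The imine nitrogen bears one hydrogen, and its double bond to C6 stands on both sides of the arrow. C3 links the amidine group to a saturated carbon, and that carbon carries a methyl group and two amino groups of its own.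

Four bonds change in this molecule. H11 moves from N11 to C3: N11-H11 breaks and C3-H11 forms. C3-C6 breaks, and the one molecule falls apart into two. C6-N11 rises to a double bond. One bond forms, two break, and one changes its order. At the saddle point the reacting atoms C3, H11, N11 and C6 form a ring of four atoms.

Two molecules come out. `CC(N)(N)[CH3:3]` is the part that kept C3: the saturated carbon still carries its methyl group and its two amino groups, and C3, now bearing the former H11, has become another methyl group. `N=[C:6]=[NH:11]` is a carbodiimide: C6 stands between two nitrogens with a double bond to each, and each nitrogen bears one hydrogen. New at the end are that row of nitrogen, carbon and nitrogen, and a saturated carbon with two methyl groups.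

All barriers here stand at ωB97M-V/def2-TZVP on geometries from B3LYP-D3(BJ)/def2-SVP in the gas phase; each barrier is counted from the minimum at the reactant end of the path. Zero-point and thermal terms come from a frequency calculation at B3LYP-D3(BJ)/def2-SVP, at 298.15 K.

The first reaction's barrier in kcal/mol: electronic energy 99.3; with zero-point energy 91.9; enthalpy 92.4; free energy (harmonic, 1 atm) 91.1; free energy (low modes after Grimme, 1 M) 91.3.

The second reaction starts from `C=[C:8]([CH:4]=O)[C:1](C)(C)[CH3:9]`, a molecule with one oxygen atom and no nitrogen. Its centre is the alkene carbon C8, which carries three groups: a methylidene group by a double bond, the aldehyde carbon C4, and the quaternary carbon C1. C4 bears the aldehyde oxygen and one hydrogen. C1 belongs to a tert-butyl group, and C9 is one of its three methyl carbons.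

Four bonds change here. The methyl group C9 moves from C1 to C4: C1-C9 breaks and C9-C4 forms. C8-C4 breaks, and the one molecule falls apart into two. C1-C8 rises to a double bond. Every hydrogen stays on its carbon, and the three on C9 travel with it. At the saddle point the reacting atoms C9, C4, C8 and C1 form a ring of four atoms.

Two molecules come out here too. `C=[C:8]=[C:1](C)C` is an allene: C8 stands between the methylidene carbon and C1 with a double bond to each, and C1 keeps its two remaining methyl groups. `O=[CH:4][CH3:9]` is acetaldehyde: C4 still bears its oxygen and its hydrogen, and C9 is now the methyl group on C4. New at the end are that row of three carbons joined by two double bonds, and a carbonyl group bonded to a methyl group.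

From electronic energy to free energy, the second reaction's barrier in kcal/mol reads 94.7 (electronic energy), 90.6 (zero-point energy added), 90.9 (enthalpy), 90.1 (free energy, harmonic, 1 atm), 90.2 (free energy, low modes after Grimme, 1 M).

Side by side, in the first reaction a hydrogen is among the atoms whose bonds form or break, in the second reaction none is; both start from one molecule and end as more than one; the two are paired because their electronic barriers lie within 5.0 kcal/mol, their heavy atoms within three, they share no molecule and are not of one class.

The two drawings share one plan of change. In each, a group passes between two neighbours of a middle atom, and the middle atom ends with two double bonds. On the amidine side that middle atom is C6, and H11 passes from N11 to C3, the two neighbours of C6. On the aldehyde side it is C8, and the methyl group C9 passes from C1 to C4, the two neighbours of C8. In each, the neighbour that receives the group is the one that comes away with it, and the neighbour that gives it up stays on the middle atom through a new double bond. The ring of reacting atoms has four members in both.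

The drawings part in further ways. What moves is a lone hydrogen in one and a carbon with its three hydrogens in the other. The atom that gives it up is a nitrogen in one and a quaternary carbon in the other. The atom that receives it is a methylene carbon in one and an aldehyde carbon in the other. The row of three atoms at the end runs nitrogen, carbon, nitrogen in one and carbon, carbon, carbon in the other.

Each arrow has a single molecule on its left. Moving the standard state from 1 atm to 1 M leaves both free-energy barriers as they are: in each reaction one species goes in and one saddle point comes out. Apart from the standard state, the last step moves the first reaction's barrier by about +0.2 and the second's by about 0.0 kcal/mol: the low modes' treatment after Grimme.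

The first reaction's barrier is the higher in both: by 4.6 kcal/mol in electronic energy and by 1.1 kcal/mol in free energy (low modes after Grimme, 1 M), a gap narrower by 3.5 kcal/mol. Step by step, the first reaction's barrier less the second's changes by -3.3 with zero-point energy, by +0.2 on the way to enthalpy, by -0.5 on the way to free energy and by +0.1 kcal/mol in the last step: together -3.5 kcal/mol, from +4.6 kcal/mol in electronic energy to +1.1 kcal/mol in free energy (low modes after Grimme, 1 M); a plus raises the first reaction's barrier against the second's. Of the four steps zero-point energy moves the gap most; in 81 of every 100 pairs of this kind (a hydrogen at the changing bonds in one reaction alone; both from one molecule to more than one) drawn as this one is, computed alike, in which one step leads at all, the same step leads. Zero-point energy shifts the first reaction's barrier by -7.4 and the second reaction's by -4.1 kcal/mol; 3.3 kcal/mol lies between the two steps, and the lower one is the first reaction's.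

The bond N11-H11, which breaks, sits in the amino group that C6 carries in the drawn amidine. The first reaction has twelve modes above 2,500 cm-1 in the reactant and eleven at the saddle point; the second has twelve and twelve; in both the first count equals the number of bonds to hydrogen atoms; the first reaction has one such mode fewer at its saddle point and one bond to hydrogen that breaks, N11-H11; the second reaction has none fewer and none that breaks. Both drawings carry their bonds to hydrogen and everything else besides, and of the two zero-point steps the modes above 2,500 cm-1 give -5.4 in the first reaction and -0.3 kcal/mol in the second, 5.1 kcal/mol apart, the lower in the first reaction; all other modes together give -2.0 in the first and -3.8 kcal/mol in the second.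

In the drawings one reaction moves a hydrogen between the neighbours of an amidine carbon and the other moves a methyl group between the neighbours of an alkene carbon, and in this pair, as in 82 of 100 of its kind, the lower zero-point step is that of the reaction with a hydrogen among the atoms whose bonds form or break; here every pair of the kind is counted, whichever step leads, and only the two zero-point steps are compared. The modes above 2,500 cm-1 are the stretches of the bonds to hydrogen; in the first reaction the hydrogen whose bond breaks has no such stretch at the saddle point, and that stretch's zero-point energy comes off the barrier; all other modes together take back 1.8 kcal/mol of the 5.1 kcal/mol that the modes above 2,500 cm-1 put between the two zero-point steps.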